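`Cl[B-:3](Cl)([CH2:8][CH:6]=[CH2:7])[N+:4](C1CCC1)=[CH2:5]`

Let us start with what sits on the reacting atoms. B3 is a boron that carries two chlorines and is bonded to N4. Its fourth group is an allyl group, joined through the methylene carbon C8. C8 is bonded to C6, and C6 is double bonded to the terminal methylene carbon C7. N4 carries a cyclobutyl ring and is double bonded to the methylene carbon C5. The drawing puts a formal plus charge on N4 and a formal minus charge on B3.

We write the step out in full: `Cl[B-:3](Cl)([CH2:8][CH:6]=[CH2:7])[N+:4](C1CCC1)=[CH2:5]>>Cl[B:3](Cl)[N:4](C1CCC1)[CH2:5][CH2:7][CH:6]=[CH2:8]`.

As drawn, from left to right, this step is a transfer of the allyl group from boron to the imine carbon within the adduct of an allylborane with an imine, over a ring of six, giving an aminoborane.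

Now we compare the two sides. C7-C5 forms and C8-B3 breaks. C6-C8 rises to a double bond, C7-C6 drops to a single bond, and N4-C5 drops to a single bond. On the right, B3 holds the two chlorines and N4, and neither B3 nor N4 bears a formal charge. The cyclobutyl ring stands on N4 on both sides. The allyl unit is whole on the right, joined through C7 to C5, with C8 as its free methylene end. Walking from B3 through N4, C5, C7, C6 and C8 and back to B3 closes a ring of six atoms. At the transition state the calculation has these six atoms in a chair.

Before we walk along the path, we fix our terms. What follows is electronic energy at B3LYP-D3(BJ)/def2-SVP in the gas phase, with each barrier counted from the minimum at the reactant end of the path, wherever nothing else is named. Bond orders are Wiberg bond orders in the IAO basis and charges are IAO charges.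

Where on the way does the transition state lie? The transition state is reached at 41% of the stretch of the path in which the bonds change. How high does it stand? The climb to it is a 7.5 kcal/mol barrier above the minimum at the reactant end of the path, in electronic energy at B3LYP-D3(BJ)/def2-SVP in the gas phase. Beside that stands a 10.4 kcal/mol barrier above the minimum at the reactant end of the path, in electronic energy at ωB97M-V/def2-TZVP//B3LYP-D3(BJ)/def2-SVP in the gas phase. The path has a single stage.

How far have the forming and breaking bonds come at the transition state? At the transition state the two forming and breaking bonds stand, on average, at 37% of their change in bond order; under 40% counts as early and over 60% as late, so it is early; the per cent of the stretch measures something else, the place on the way. Which of the two has come further there? At the transition state, C8-B3 is less advanced than C7-C5.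

Do the two bonds change together or one after the other? Along the path C8-B3 lags behind C7-C5. By what point has each of them reached the middle of its change? C7-C5 has made half of its change by 42% of the stretch of the path in which the bonds change, and C8-B3 has made half of its change by 58% of that stretch.

Now we look at the pair C7-C5 and at the pair C8-B3. 50% of the way along the stretch of the path in which the bonds change, the electronic energy at B3LYP-D3(BJ)/def2-SVP in the gas phase lies 6.1 kcal/mol above the minimum at the reactant end of the path; C7-C5 measures 1.88 Å (bond order 0.65), C8-B3 measures 1.86 Å (0.55).

We take the same two bonds once more, with C7 and C8 as the atoms at either end of the allyl unit. 99% of the way along that stretch, the energy lies at -13.5 kcal/mol; C7-C5 measures 1.56 Å (bond order 0.96), C8-B3 measures 2.60 Å (0.07). At 99% of that stretch the path is not yet at its end: the energy there lies 5.8 kcal/mol above the minimum at the product end of the path. The step has a reaction energy of -19.3 kcal/mol between the minima at the two ends of the path, in electronic energy at B3LYP-D3(BJ)/def2-SVP in the gas phase.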